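`O=[N+]([O-])c1ccc[c:9]([C:2](=O)[N:1]=[N+:5]=[N-:3])c1>>[N:3]#[N:5].O=[N+]([O-])c1ccc[c:9]([N:1]=[C:2]=O)c1`

`N#Cc1cc[c:9]([C:2](=O)[N:1]=[N+:5]=[N-:3])cc1>>N#Cc1cc[c:9]([N:1]=[C:2]=O)cc1.[N:5]#[N:3]`

The pair shown is made of two reactions of a single class: from left to right as drawn, a Curtius rearrangement each time.

Both reactions have one molecule on the left-hand side, and its reacting unit is the same: ring carbon C9 carries carbonyl carbon C2, and C2 carries the azide chain N1, N5, N3 through N1. On the right-hand side of each stand two molecules: an isocyanate, in which C9 carries N1 and N1 is joined to C2, and dinitrogen, made of N3 and N5. For the 3-nitrophenyl member and the 4-cyanophenyl member alike, the C9-N1 bond is new, while C9-C2 and N1-N5 are gone. C2-N1, a single bond on the left, rises to a double bond; N5-N3, drawn double on the left, is a triple bond on the right. The one group changed is the aryl group that holds C9: it stands on C2 on the left-hand side and on N1 on the right-hand side, and its ring atom C9 is itself an atom whose bonds change. The substituent on that ring stands on no such atom and next to none, on either side. In the 3-nitrophenyl member the nitro group stands on a ring carbon two ring bonds from C9. In the 4-cyanophenyl member the cyano group stands on the ring carbon opposite C9, three ring bonds away.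

The level B3LYP-D3(BJ)/def2-SVP and electronic energy are common to the four reaction energies; which member has the lower, that is the more negative, reaction energy is said only for differences above 1.0 kcal/mol; the same structures, those optimised in the gas phase, are used in both media; for both members the reaction energy is taken between the separate, relaxed molecules of the two sides, right-hand side less left-hand side.

In the gas phase, -44.1 kcal/mol is computed as the reaction energy of the 3-nitrophenyl member, -45.1 kcal/mol as that of the 4-cyanophenyl member; neither is named as the lower, since 1.0 kcal/mol is too close to call.

In a conductor-like polarizable continuum model of toluene the 3-nitrophenyl member shows a reaction energy of -43.9 kcal/mol, the 4-cyanophenyl member one of -45.0 kcal/mol; the two differ by 1.1 kcal/mol, with the 4-cyanophenyl member the lower.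

The difference, the 4-cyanophenyl member's reaction energy less the 3-nitrophenyl member's, is itself a reaction energy: that of a formal exchange, the 4-cyanophenyl member's reaction run forwards and the 3-nitrophenyl member's run backwards.

Putting the conductor-like model of toluene in place of the gas phase shifts the 3-nitrophenyl member's reaction energy by +0.2 kcal/mol and the 4-cyanophenyl member's by +0.1 kcal/mol; with its sign, the difference is -1.0 kcal/mol before and -1.1 kcal/mol after the change, 0.1 kcal/mol apart.

In this class, where 297 pairs of 203 reactions are counted, a reaction energy shifts by 0.3 kcal/mol in the median, a difference by 0.2 kcal/mol (sizes only); eight in ten differences change by 0.5 kcal/mol at most; of 148 pairs with a lower member in the gas phase, that member is still the lower in the conductor-like model of toluene in 139, the other one in none, and the call is too close in 9; this pair was itself counted.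

For a pair of the class that was not counted, take the difference as it stands in the gas phase and use that value in the conductor-like model of toluene: eight pairs out of ten stay within 0.5 kcal/mol; the ranking is kept in 139 of 148 ranked pairs; the 0.2 kcal/mol of a difference compares with 0.3 kcal/mol for a reaction energy on its own: larger, though not double; the counts compare one setting with the other and give no verdict on the continuum model.

In this pair the difference changes by 0.1 kcal/mol, within the rule's 0.5 kcal/mol; and a ranking is possible in the conductor-like model of toluene (the 4-cyanophenyl member lower) but not in the gas phase.

How often such an estimate holds was counted on some computed cases of the class; for further cases it may hold less often.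

The gas-phase reaction energies are better taken from ωB97M-V/def2-TZVP, which on the same geometries gives -53.0 kcal/mol for the 3-nitrophenyl member and -54.0 kcal/mol for the 4-cyanophenyl member.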